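`C[N:8]1[C:1](=[O:7])[C:4](=O)[C:5](Cl)=[C:9]1c1cc(F)cc(F)c1`

Bonds to track: N8-C1 and C1-C4, both present in the reactant and both absent from the products of `C[N:8]1[C:1](=[O:7])[C:4](=O)[C:5](Cl)=[C:9]1c1cc(F)cc(F)c1>>C/[N:8]=[C:9](\c1cc(F)cc(F)c1)[C:5](Cl)=[C:4]=O.[C-:1]#[O+:7]`. The step drawn here, read from left to right, is a loss of carbon monoxide from a pyrrole-2,3-dione to an imidoylketene.

Left side, one molecule: a five-membered ring closed through the nitrogen N8, holding the adjacent carbonyl carbons C1 and C4 and the ring double bond C5-C9. C1 is the amide carbonyl carbon, bonded to N8 and C4, with O7 as its oxygen; C4 is the ketone carbon. Right side, two molecules: an open-chain imidoylketene and carbon monoxide.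

Breaking N8-C1 and C1-C4 leaves C1 with no bond to the ring atoms, and it departs with O7 as the carbon monoxide. C1-O7, a double bond on the left, is drawn as a triple bond on the right. Two bonds break and none forms between atoms that were unbonded: every bonded pair on the right is already a bonded pair on the left.

The remaining ring atoms make up the chain N8, C9, C5, C4, and its bonds are redrawn. N8-C9 rises to a double bond, with C9 as the imine carbon. C5-C9 drops to a single bond. C4-C5 rises to a double bond, with C4 as the central carbon of the ketene.

Substituents at the reacting atoms: N8 bears a methyl group, C5 a chlorine, and C9 a phenyl ring with fluorines at both meta positions.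

Energies, geometries and harmonic frequencies alike come from B3LYP-D3(BJ)/def2-SVP, gas phase; the class is one in which one molecule becomes two; a reaction energy here is the product side's energy less the reactant side's, taken between the separate, relaxed molecules of the two sides; 298.15 K, every species an ideal gas at 1 atm. In electronic energy the reaction energy is 45.9 kcal/mol, in free energy 28.7 kcal/mol: this step's correction comes to -17.2 kcal/mol. By itself the entropy term is -14.0 kcal/mol: each of the two products has translation and rotation of its own, where the one reactant had a single share; the remaining -3.2 kcal/mol of the correction comes from zero-point energy and thermal enthalpy. Class aside, over 8,144 computed steps in which one molecule becomes two, none larger than 24 non-hydrogen atoms, the corrections centre on a median of -15.1 kcal/mol, with four in five between -17.1 kcal/mol and -13.3 kcal/mol; a step of an unknown class can go by this: take 15.1 kcal/mol off its electronic reaction energy, give or take 2.0 kcal/mol. The margin is too narrow for some kinds of splitting, though, which take off about 18 kcal/mol. Within the class, over 226 counted steps, the correction has its median at -16.5 kcal/mol; -17.0 kcal/mol to -15.8 kcal/mol holds four of five; this step's own correction lies under that range. The finer rule puts the reaction energy in free energy of a further step of the class at its electronic reaction energy less 16.5 kcal/mol, margin 0.7 kcal/mol (how far that range reaches from its median); both margins are on the correction between the two kinds of energy, neither on the level's own error. Here the rule by the count of molecules yields 30.8 kcal/mol and the calculation 28.7 kcal/mol: a gap of 2.1 kcal/mol, outside that rule's margin of 2.0 kcal/mol. By the class's rule the estimate is 45.9 kcal/mol less 16.5 kcal/mol, or 29.4 kcal/mol: a gap of 0.7 kcal/mol to the computed 28.7 kcal/mol, inside that rule's margin of 0.7 kcal/mol; the nearer estimate is the class's; a step beyond the end of the class's range that lies nearer the median can still lie inside the class's margin, which is that range's longer side. B3LYP-D3(BJ)/def2-SVP puts this step's electronic reaction energy too high: on the same geometries ωB97M-V/def2-TZVP gives +35.3 kcal/mol.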